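Look at the board, everyone: `[CH:7](=[CH2:8])[C:9](C)(C)[O:11][c:1]1[n:4]c2n(-c3c(cc(C(C)C)cc3)Br)cc(C#N)[c:2]2[c:10]([cH:3]1)C>>c1(-n2cc([c:2]3=[C:10](C)[C@@H:3]([C:1]([N:4]=c32)=[O:11])[CH2:8][CH:7]=[C:9](C)C)C#N)c(Br)cc(C(C)C)cc1`. The forecaster thought of the price at once: the six-membered ring carrying the ether oxygen would give up its ring bonding, at a cost. In kind, the step is a Claisen rearrangement of an allyl aryl ether.

Which bonds have to change? Read the labels with me. In the reactant, O11 links ring carbon C1 to C9. C9 carries two methyl groups and the alkene arm C7 and C8, with C8 as its methylene end. Next to C1 in the ring sits C3, which bears a hydrogen. In the product, C8-C3 is a new bond and C9-O11 is broken. O11-C1 turns into a double bond, and C1-C3 turns into a single bond. In the arm, C7-C9 becomes a double bond and C8-C7 becomes a single bond. In the ring, C3-C10 turns into a single bond and C10-C2 becomes a double bond.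

So how high should the barrier be? The forecaster reasoned that several features would ease the cost. The two methyl groups on C9 should weaken the carbon-oxygen bond and should stabilise positive character developing at that carbon. The ring that loses C9 should be a good leaving fragment. The forecaster argued that N4 and the cyano group would stabilise the charge developing on it. The forecaster reasoned that the strong carbonyl gained at C1 would help as well. The forecaster concluded that these features would lower the barrier it had in mind.

And the lengths at the saddle point? The forecaster reasoned that the tertiary centre would push cleavage ahead of bond formation. C9-O11 should therefore stretch beyond a normal single bond. C8-C3 should remain long because carbon-carbon bonding would come behind the cleavage.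

Now for the calculation. The origin of both energies and geometries is OrbMol v2, a neural network potential. Gas-phase electronic energy is meant, measured from the minimum at the start of the path, if nothing else is said.

How high is it, then? This step has a 39.2 kcal/mol barrier. The blind forecast of 30.0 kcal/mol for the barrier turned out 9.2 kcal/mol too low. For the step as a whole you get a reaction energy of 14.3 kcal/mol, from one end of the path to the other. The barrier is that of a single starting conformer.

Let us look inside the saddle point, bond by bond. GFN2-xTB supplied the Wiberg bond orders. Around C1 the ring shows an O11-C1 bond order of 1.48 at the saddle, beside a C1-C3 bond order of 1.13 and a C1-N4 bond order of 1.21. Around C10 the ring carries a C3-C10 bond order of 1.30 and a C10-C2 bond order of 1.42. What about the allyl arm? There you read a C7-C9 bond order of 1.41 and a C8-C7 bond order of 1.47.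

The bond that breaks comes next, and you see a C9-O11 bond order of 0.23. The reactant has C9-O11 measuring 1.45 Å at the path's start, and the saddle point has C9-O11 of length 2.17 Å in the transition state. The guess of 2.30 Å for C9-O11 came out 0.13 Å too long.

And the bond that forms? For this one you read a C8-C3 bond order of 0.34. The product has C8-C3 at 1.57 Å in the path's last minimum, and the saddle point has a C8-C3 length of 2.17 Å at the saddle point. The forecast of 2.45 Å for C8-C3 proved 0.28 Å too long. The potential stands in for ωB97M-V with def2-TZVPD. The energy of the saddle point was lowered by three tenths of a kcal/mol, a correction fitted to DFT on similar steps.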